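`C[OH:7].[H]/N=[CH:5]\[C:9](=C)C`

H7-C9 forms, O7-C5 forms, O7-H7 breaks, C9-C5 breaks: those are the four changes you have to find in `C[OH:7].[H]/N=[CH:5]\[C:9](=C)C>>[H]/N=[CH:5]\[O:7]C.C=[CH:9]C`. The steps of one class all share one pattern of changing bonds between the same elements; in this step a carbon-hydrogen bond forms, a carbon-oxygen bond forms, a carbon-carbon bond breaks and a hydrogen-oxygen bond breaks; the members are steps that start from two molecules, taken from a public data set and computed anew. The class takes in which changing bonds share an atom and leaves out all else in a structure; in size the members go up to 10 non-hydrogen atoms.

What do you have on the left? One molecule is methanol: O7 carries a methyl group and the hydrogen H7. The other is a small imine with an alkene attached. Its nitrogen bears one hydrogen and is double-bonded to C5. What else sits at C5? One hydrogen, and a single bond to C9. And at C9? This alkene carbon is double-bonded to a methylene end, carries a methyl group and bears no hydrogen of its own. The carbon-carbon bond that has to break is therefore the single bond between the imine carbon and the alkene carbon. Every atom in both molecules is drawn without a formal charge. Where do the four changes meet? At the saddle point, the reacting atoms O7, H7, C9 and C5 form a ring of four atoms. What is new in the products? C5 now bears O7 and its methyl group, and C9 now bears the former H7, which makes the three-carbon product propene.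

Both barriers count from the separated molecules, at B3LYP-D3(BJ)/def2-SVP in the gas phase, with geometries and harmonic frequencies of that level; in this class two molecules meet at the saddle point. At absolute zero the vibrations still hold energy, the zero-point energy; its change up to the saddle point corrects the electronic barrier. This step's barrier is 71.9 kcal/mol in electronic energy and 68.3 kcal/mol with zero-point energy: a correction of -3.6 kcal/mol. The class is counted over 66 steps: their median correction is -3.2 kcal/mol, and four in five of them fall between -4.1 kcal/mol and -1.3 kcal/mol; the step told here lies inside that range. Taking 3.2 kcal/mol off the electronic barrier of each of these steps gave the one with zero-point energy to within 1.9 kcal/mol in at least four cases in five: the margin to keep. Tried on this step: 71.9 kcal/mol with 3.2 kcal/mol taken off comes to 68.7 kcal/mol; the calculation gives 68.3 kcal/mol: 0.4 kcal/mol off, inside the margin. On the same geometries the more reliable ωB97M-V/def2-TZVP gives this step an electronic barrier of 81.0 kcal/mol.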